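Two bonds have to be made in `[CH:9]#[N+:7][CH2-:2].C1CC1[N:8]=[CH2:3]>>C1CC1[N:8]1[CH2:2][N:7]=[CH:9][CH2:3]1`: C9-C3 and C2-N8. The step drawn here, read from left to right, is a 1,3-dipolar cycloaddition of a nitrile ylide to an imine. The ylide `[CH:9]#[N+:7][CH2-:2]` is a chain of three heavy atoms: C9 carries one hydrogen and is triple-bonded to N7, which bears the formal plus charge, and C2, at the other end, is a methylene carbon with the formal minus charge. The imine `[CH2:3]=[N:8]C1CC1` has a double bond between C3, a methylene end, and N8, and N8 also bears a cyclopropyl group. C9-C3 forms between the one-hydrogen end of the ylide and the methylene carbon of the imine. C2-N8 forms between the methylene carbon of the ylide and the imine nitrogen. C3-N8 drops to a single bond. The product `[CH:9]1=[N:7][CH2:2][N:8](C2CC2)[CH2:3]1` has a new five-membered ring with no formal charges, in which a double bond joins C9 and N7, and N8, now an amine nitrogen, bears C2, C3 and the cyclopropyl group. The two barriers are taken from the separated molecules; one level serves throughout, B3LYP-D3(BJ)/def2-SVP, for geometries and harmonic frequencies too; free energies are for ideal gases at 1 atm each, 298.15 K; in this class two molecules meet at the saddle point. Three terms lead from the electronic barrier to the free energy of activation: zero-point energy, thermal enthalpy, and minus the temperature times the entropy, each as a change. In free energy the barrier of this step reads 20.1 kcal/mol, in electronic energy 6.4 kcal/mol: they differ by the correction, +13.7 kcal/mol. By itself the entropy term is +12.6 kcal/mol: two molecules that moved freely are one unit at the saddle point, and that motion is now vibration. 30 steps counted for the class: a median correction of +13.4 kcal/mol, four in five between +12.9 kcal/mol and +14.8 kcal/mol; this step's correction lies inside that range. An estimate for a further step of the class: its electronic barrier and 13.4 kcal/mol on top, give or take 1.4 kcal/mol; at least four counted steps in five bear that out. Tried on this step: 6.4 kcal/mol and 13.4 kcal/mol add up to 19.8 kcal/mol; the calculation gives 20.1 kcal/mol: 0.3 kcal/mol off, inside the margin.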